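`C[C:9](=[C:2](O)O)[C@@H:4](O)[CH:7]=O`

Two bonds carry this step: C2-C7 forms and C4-C7 breaks. In `C[C:9](=[C:2](O)O)[C@@H:4](O)[CH:7]=O` the aldehyde carbon C7 is bonded to C4, the carbon that bears a hydroxyl group and a hydrogen. In `C/[C:9]([C:2](O)(O)[CH:7]=O)=[CH:4]\O` the same aldehyde carbon is bonded to C2, the carbon with two hydroxyl groups. The formyl group as a whole changes its place across the three-carbon unit C4, C9, C2.

What happens to the bonds in between? C2-C9 drops to a single bond. C4-C9 rises to a double bond. C9 keeps its methyl group throughout.

What shape does the saddle point take? The reacting atoms C2, C9, C4 and C7 form a ring of four atoms there. The saddle point and the minima on both sides of it were optimised at B3LYP-D3(BJ)/def2-SVP in the gas phase; every further level is a single point on those structures.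

How high is the climb, and how much does the answer depend on the level that is asked? An energy needs its convention, and it is this: what follows is electronic energy at B3LYP-D3(BJ)/def2-SVP in the gas phase wherever nothing else is named, with each barrier counted from the minimum at the reactant end of the path.

What does leaving out the dispersion term do to the number? By the calculation, in electronic energy in the gas phase, the change from B3LYP-D3(BJ)/def2-SVP to B3LYP/def2-SVP//B3LYP-D3(BJ)/def2-SVP moves the barrier, counted from the minimum at the reactant end of the path, by 0.4 kcal/mol, which counts as about the same.

What does the third level do? Here, in electronic energy in the gas phase, the change from B3LYP-D3(BJ)/def2-SVP to M06-2X/def2-TZVP//B3LYP-D3(BJ)/def2-SVP lowers the barrier, counted from the minimum at the reactant end of the path, by 1.5 kcal/mol.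

Now the barriers themselves. At the geometry's own level the formyl shift has a barrier of 58.7 kcal/mol in electronic energy above the minimum at the reactant end of the path at B3LYP-D3(BJ)/def2-SVP in the gas phase.

The single points on the same structures yield a barrier of 58.3 kcal/mol in electronic energy above the minimum at the reactant end of the path at B3LYP/def2-SVP//B3LYP-D3(BJ)/def2-SVP in the gas phase.

The remaining single points put the step at a barrier of 57.2 kcal/mol in electronic energy above the minimum at the reactant end of the path at M06-2X/def2-TZVP//B3LYP-D3(BJ)/def2-SVP in the gas phase.

Where does the product end lie against the reactant end? The optimised minima are separated by a 3.5 kcal/mol reaction energy in electronic energy between the minima at the two ends of the path at B3LYP-D3(BJ)/def2-SVP in the gas phase.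

The second level returns a 3.2 kcal/mol reaction energy in electronic energy between the minima at the two ends of the path at B3LYP/def2-SVP//B3LYP-D3(BJ)/def2-SVP in the gas phase.

For the third level the computed value is a 1.7 kcal/mol reaction energy in electronic energy between the minima at the two ends of the path at M06-2X/def2-TZVP//B3LYP-D3(BJ)/def2-SVP in the gas phase.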